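Question: for `COC(=O)C[C:1](=[CH2:4])[C:8](C(=O)OC)=[N+:2]=[N-:6]>>COC(=O)C[C:1]1=[C:8](C(=O)OC)[N:2]=[N:6][CH2:4]1`, which bonds have to be made and broken among C4, C1, C8, N2 and N6? As drawn, from left to right, this step is a 1,5-electrocyclisation of a vinyldiazo compound to a 3H-pyrazole. One bond has to be made: C4-N6 forms, between the methylene end of the reactant and the terminal nitrogen of the diazo group. C4-C1 and C8-N2 drop to single bonds, and C1-C8 rises to a double bond. No link between these atoms is broken outright.

The reactant is an open chain with no ring. C4 bears two hydrogens and is joined to C1 alone. C1 has three neighbours: C4, C8 and the methylene carbon of a side chain that ends in a methyl ester group. C8 bears no hydrogen; it carries a second methyl ester group directly and is bonded to C1 and to N2. N2 carries the formal positive charge and stands between C8 and N6. N6 is the terminal atom, carries the formal negative charge and has no other neighbour. Along the chain the atoms run C4, C1, C8, N2, N6, with the two ends C4 and N6 unconnected. N2 and N6 are drawn with a double bond between them on both sides of the arrow.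

The product holds a new five-membered ring, closed at C4-N6, and neither formal charge remains. C4 is a ring methylene that bears its two hydrogens, while C1 carries the side chain and C8 its ester group.

Electronic energies in the gas phase, barriers from the reactant at its lowest located minimum; both levels on geometries from B3LYP-D3(BJ)/def2-SVP. The barrier of this step: 27.4 kcal/mol at B3LYP-D3(BJ)/def2-SVP; 27.3 kcal/mol at B3LYP-D3(BJ)/def2-TZVP; the move, -0.1 kcal/mol. That move has a median of 0.0 kcal/mol in its class (54 steps computed alike) and runs from -0.8 kcal/mol to +0.2 kcal/mol in eight of ten: this step lies inside that span. A small median move, 0.0 kcal/mol: what counts on a next step of this class computed alike is the allowance, 0.8 kcal/mol around the barrier at B3LYP-D3(BJ)/def2-SVP with the median added: it held in eight of ten or more of these steps. For this step the sum is 27.4 kcal/mol and the barrier at B3LYP-D3(BJ)/def2-TZVP 27.3 kcal/mol: 0.1 kcal/mol apart, within the allowance; taken as it is, the barrier at B3LYP-D3(BJ)/def2-SVP misses that at B3LYP-D3(BJ)/def2-TZVP by 0.1 kcal/mol; this step is one of the 54 steps counted.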